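Looking at `CCC(=O)[C:7](=[CH2:6])[CH2:5][N+:2](C)(C)[O-:3]>>CCC(=O)[C:7]([CH2:6][O:3][N:2](C)C)=[CH2:5]`, which bonds have to be made and broken, and what sits at the atoms that react?

The bond to be made joins C6 to O3, and the bond to be broken joins C5 to N2. As drawn, from left to right, this step is a [2,3]-Meisenheimer rearrangement of an allylic amine oxide. Start with the reactant, `[CH2:6]=[C:7]([CH2:5][N+:2](C)(C)[O-:3])C(=O)CC`. N2 bears two methyl groups and a formal positive charge, and O3, bonded to N2, bears a formal negative charge. The fourth group on N2 is C5, a methylene carbon that links N2 to C7. C7 is bonded to three carbons: C5, C6 and the carbonyl carbon of a ketone, whose other side is an ethyl group. C6 is a methylene end, joined to C7 by the double bond of the reactant. Now turn to the product, `[CH2:5]=[C:7]([CH2:6][O:3][N:2](C)C)C(=O)CC`. There O3 is the link between N2 and C6, and neither N2 nor O3 carries a formal charge. C6-C7 drops to a single bond, and C7-C5 rises to a double bond, which makes C5 the new methylene end.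

The level is B3LYP-D3(BJ)/def2-SVP throughout, and the kind of energy is electronic; barriers are heights above the reactant at its lowest located minimum; a solvent model enters by single points alone, on the geometries optimised in the gas phase. This step's barrier stands at 10.0 kcal/mol in the gas phase and at 12.2 kcal/mol in a conductor-like polarizable continuum model of toluene; that makes a shift of +2.2 kcal/mol. Taking the 91 counted steps of the class together, the shifts centre on a median of +2.4 kcal/mol, with eight of ten inside +1.1 kcal/mol to +3.1 kcal/mol; this step, itself not counted, lies within that span. As for a further step of this class, the barrier in the gas phase plus 2.4 kcal/mol serves as the estimate of the one in the conductor-like model of toluene, the margin being 1.3 kcal/mol (so far does the span reach from its median); the margin speaks of the shift alone and leaves open whether the continuum model is right; more than half of the median shift is margin here (1.3 kcal/mol of 2.4 kcal/mol): the direction carries to a further step, the size much less so. Taking this step as the case, 10.0 kcal/mol plus 2.4 kcal/mol is 12.4 kcal/mol; the barrier computed in the conductor-like model of toluene is 12.2 kcal/mol, a distance of 0.2 kcal/mol, inside the margin; without the 2.4 kcal/mol of the rule the gap is 2.2 kcal/mol. On the same geometries the more reliable ωB97M-V/def2-TZVP gives this step a gas-phase barrier of 17.3 kcal/mol.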